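Start with the drawing, and read off which groups sit on the reacting atoms and next to them: `O=c1o[cH:3][cH:9][cH:1][cH:7]1.CC(=O)O[CH:2]=[C:6](C)C>>CC(=O)O[C@H:2]1[C@@H:3]2OC(=O)[C@@H:7]([CH:1]=[CH:9]2)[C:6]1(C)C`. As drawn, from left to right, this step is a Diels-Alder reaction of a 2-pyrone with an alkene.

What do you see on the left? The pyrone is a six-membered ring of five carbons and one oxygen, with a carbonyl group on the carbon beside that oxygen. Its other four ring carbons run C3, C9, C1, C7, and each of them carries one hydrogen. C3 is bonded to the ring oxygen, and C7 is bonded to the carbonyl carbon. And the alkene? Its double bond is C6-C2. C2 carries one hydrogen and an acetoxy group, attached through its oxygen, while C6 carries two methyl groups and no hydrogen.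

On the right stands one molecule, a bicyclic lactone. Which bonds are new? C7-C6 forms, joining the carbon next to the carbonyl carbon to the carbon with the two methyl groups. C3-C2 forms, joining the carbon on the ring oxygen to the carbon with the acetoxy group. Which bonds are gone? No pair of atoms comes apart here; what you see among the old bonds is a new arrangement of double and single bonds. C6-C2 drops to a single bond, C7-C1 drops to a single bond, C9-C3 drops to a single bond, and C1-C9 rises to a double bond. In the product, a six-membered carbon ring runs C2, C3, C9, C1, C7, C6, and the lactone group bridges it, with its ring oxygen on C3 and its carbonyl carbon on C7. The product is drawn with a defined configuration at C2, C3 and C7.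

The energies are electronic, in the gas phase; a reaction energy is the difference between the separate, relaxed molecules of the two sides; one set of geometries, optimised at B3LYP-D3(BJ)/def2-SVP, serves both levels. The reaction energy of this step is -23.2 kcal/mol at B3LYP-D3(BJ)/def2-SVP, -29.9 kcal/mol at ωB97M-V/def2-TZVP; the shift is -6.7 kcal/mol. In this class, with 317 steps counted, the median shift is -5.2 kcal/mol, with eight of ten between -6.4 kcal/mol and -4.2 kcal/mol; this step, one of those counted, lies under that span. As to a further step of the class, the class's rule gives its reaction energy at ωB97M-V/def2-TZVP as the one at B3LYP-D3(BJ)/def2-SVP less 5.2 kcal/mol, give or take 1.2 kcal/mol, as far as that span reaches from the median; it is the shift's spread that the margin measures: how near either level comes to the true value is another matter. Worked on this step, -23.2 kcal/mol less 5.2 kcal/mol makes -28.4 kcal/mol, where ωB97M-V/def2-TZVP gives -29.9 kcal/mol; the difference, 1.5 kcal/mol, is outside the margin.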